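Start with what hangs on the atoms that react. In `Cl[C:4]#[N+:9][N-:6]c1ccccc1` a chlorine sits on C4, and C4 is triply bonded to N9, which carries the plus charge. N9 is joined to N6, which carries the minus charge and the phenyl ring. So C4, N9 and N6 make a chain of three atoms, with C4 and N6 at its ends. In `CS[C:8]#[CH:1]` the methylthio group sits on C8, and C1, at the other end of the triple bond, carries a hydrogen. The reaction as drawn is `Cl[C:4]#[N+:9][N-:6]c1ccccc1.CS[C:8]#[CH:1]>>CS[c:8]1[n:6](-c2ccccc2)[n:9][c:4](Cl)[cH:1]1`.

As drawn, from left to right, this step is a 1,3-dipolar cycloaddition of a nitrile imine to an alkyne.

Two bonds form, C4-C1 and N6-C8. The carbon with the chlorine gets joined to the carbon with the hydrogen, and the nitrogen with the phenyl ring gets joined to the carbon with the methylthio group. The product, `CS[c:8]1[cH:1][c:4](Cl)[n:9][n:6]1-c1ccccc1`, has a five-membered ring with two neighbouring nitrogens, and the chlorine, the methylthio group and the phenyl ring all stand on that ring. C4-N9 and C1-C8 are drawn as triple bonds on the left and as ring bonds on the right.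

Now to the calculation. The setting, unless another is named: electronic energy, B3LYP-D3(BJ)/def2-SVP, the gas phase, with a barrier measured from the complex of the two partners. By bond order is meant the Wiberg bond order in the IAO basis.

Look at C4-C1 and N6-C8: once 2% of the stretch of the path in which the bonds change lies behind, the electronic energy at B3LYP-D3(BJ)/def2-SVP in the gas phase has come to 5.2 kcal/mol above the complex of the two partners; C4-C1 measures 2.54 Å (bond order 0.09), N6-C8 measures 2.80 Å (0.05).

How high is the barrier? The calculation finds a barrier of 6.0 kcal/mol in electronic energy above the complex of the two partners at B3LYP-D3(BJ)/def2-SVP in the gas phase. Beside it stands a barrier of 8.7 kcal/mol in electronic energy above the complex of the two partners at ωB97M-V/def2-TZVP//B3LYP-D3(BJ)/def2-SVP in the gas phase.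

Where on the way does the transition state lie? The transition state comes at 14% of the stretch of the path in which the bonds change.

How far have C4-C1 and N6-C8 come there as a pair? At the transition state the two forming bonds stand, on average, at 12% of their change in bond order; under 40% counts as early and over 60% as late, so it is early; the per cent of the stretch measures something else, the place on the way.

The path has a single stage.

Do C4-C1 and N6-C8 form together, or one after the other? Along the path N6-C8 lags behind C4-C1.

And how far apart do the two new bonds run? C4-C1 has made half of its change by 37% of the stretch of the path in which the bonds change, and N6-C8 has made half of its change by 64% of that stretch.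

Now C4-C1 and N6-C8 once more: once 50% of the stretch of the path in which the bonds change lies behind, the electronic energy at B3LYP-D3(BJ)/def2-SVP in the gas phase has come to 17.9 kcal/mol below the complex of the two partners; C4-C1 measures 1.63 Å (bond order 0.92), N6-C8 measures 2.35 Å (0.45).

From the point at 50% of that stretch the energy has 87.3 kcal/mol yet to fall to the minimum at the product end of the path. The step comes out with a reaction energy of -105.2 kcal/mol in electronic energy between the minima at the two ends of the path at B3LYP-D3(BJ)/def2-SVP in the gas phase.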